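In `C[c:9]1[n:5][cH:4][cH:10][n:11][n:3]1.CS[CH:6]=[CH2:2]>>CS[C@H:6]1[C@H:10]2[CH:4]=[N:5][C@:9](C)([N:3]=[N:11]2)[CH2:2]1`, a methyl group sits on C9 of the ring and a methylthio group sits on C6 of the alkene. As drawn, from left to right, this step is a Diels-Alder reaction of an azine with an alkene.

The azine is a six-membered ring of three nitrogen atoms and three carbon atoms. C9 carries the methyl group and stands between N3 and N5. C10 carries one hydrogen and stands between N11 and C4. Two ring atoms lie on each side between C9 and C10: N5 and C4 on one side, N3 and N11 on the other. The alkene is a vinyl sulfide: C6 carries one hydrogen and the sulfur of the methylthio group, and C2 is a methylene end with two hydrogens.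

Two bonds form, and the drawing pairs the reacting ends in one way. C9-C2 forms between the methyl-bearing ring carbon and the methylene end. C10-C6 forms between the hydrogen-bearing ring carbon and the sulfur-bearing alkene carbon. C2-C6 drops to a single bond. In the ring, C9-N3, C9-N5, N11-C10 and C4-C10 each drops to a single bond, N3-N11 rises to a double bond, and N5-C4 rises to a double bond.

The product is bicyclic, with C9 and C10 as bridgeheads and three bridges of two atoms each: N3-N11, N5-C4 and C2-C6. C9 now bears the methyl group, N3, N5 and C2; C10 bears its hydrogen, N11, C4 and C6. The drawn product has three stereocentres, at C6, C9 and C10.

Both barriers count from the separated molecules, at B3LYP-D3(BJ)/def2-SVP in the gas phase, with geometries and harmonic frequencies of that level; in this class two molecules meet at the saddle point. Zero-point energy is what a molecule's vibrations keep at absolute zero; a barrier takes in its change from starting point to saddle point. A correction of +1.9 kcal/mol leads from 17.4 kcal/mol in electronic energy to 19.3 kcal/mol with zero-point energy. 223 reactions of the class are counted: their median correction is +1.8 kcal/mol, and four of five run from +1.5 kcal/mol to +2.1 kcal/mol. A margin of 0.3 kcal/mol around the electronic barrier plus 1.8 kcal/mol took in at least four in five of these reactions: keep it for a further reaction. This reaction's own sum, 19.2 kcal/mol, misses the computed 19.3 kcal/mol by 0.1 kcal/mol: inside the margin.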